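`C=C/[CH:1]=[CH:2]\[CH:7]=[CH:5]/[CH2:9]F>>C=C[CH2:1]/[CH:2]=[CH:7]\[CH:5]=[CH:9]\F`

`C=C/[CH:1]=[CH:2]\[CH:7]=[CH:5]/[CH2:9]C1CCC1>>C=C[CH2:1]/[CH:2]=[CH:7]\[CH:5]=[CH:9]\C1CCC1`

The two reactions drawn here belong to one class: read from left to right, each is a [1,5]-sigmatropic hydrogen shift.

The fluoro member and the cyclobutyl member differ in one spot: the fluoro member has a fluorine on C9, and the cyclobutyl member has a cyclobutyl ring there. That ring is saturated, has four carbons and is joined to the chain through one of them. Each starting material is an open chain of seven carbons. Three carbon-carbon double bonds alternate with single bonds, running from a vinyl end through C1=C2 to C7=C5, and C9 is the saturated carbon at the other end, with two hydrogens and the group on it.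

In both reactions H9 travels along the chain: H9-C9 breaks and H9-C1 forms. In the same step C9-C5 and C7-C2 each rise to a double bond, while C5-C7 and C2-C1 each drop to a single bond. The group stands directly on C9, the carbon that gives up H9.

Each product has three double bonds: one between C2 and C7, one between C5 and C9, and the vinyl group, now set apart on C1, a saturated carbon with two hydrogens. The fluorine or the cyclobutyl ring ends up on doubly bonded C9, which keeps one hydrogen.

The numbers compared are electronic energies in the gas phase; the zero of both barriers is the reactant at its lowest located minimum; two barriers that lie 1.0 kcal/mol or less apart count as too close to call; one set of geometries, from B3LYP-D3(BJ)/def2-SVP, serves both levels. The fluoro member comes to a barrier of 37.2 kcal/mol at B3LYP-D3(BJ)/def2-SVP, the cyclobutyl member to one of 39.7 kcal/mol, a gap of 2.5 kcal/mol with the fluoro member as the lower. At B3LYP-D3(BJ)/def2-TZVP the calculation gives 38.0 kcal/mol for the fluoro member and 41.0 kcal/mol for the cyclobutyl member; the fluoro member's is the lower by 3.0 kcal/mol. Going from B3LYP-D3(BJ)/def2-SVP to B3LYP-D3(BJ)/def2-TZVP, the barrier of the fluoro member moves by +0.8 kcal/mol, that of the cyclobutyl member by +1.3 kcal/mol; the gap between the two, counted as the cyclobutyl member's barrier less the fluoro member's, changes from +2.5 kcal/mol to +3.0 kcal/mol, by 0.5 kcal/mol. Over 243 counted pairs, made of 139 reactions of this class, the median size of a barrier's move is 1.5 kcal/mol, that of a gap's move 0.2 kcal/mol; 0.4 kcal/mol or less is the move of eight gaps in ten; 113 of the pairs have a gap that is called at B3LYP-D3(BJ)/def2-SVP: at B3LYP-D3(BJ)/def2-TZVP the order is kept in 102 of these, turned round in none and too close to call in 11; the class's count takes in this pair too. As for a further pair of this class, the gap at B3LYP-D3(BJ)/def2-SVP stands for the gap at B3LYP-D3(BJ)/def2-TZVP, give or take 0.4 kcal/mol in eight cases of ten; the barriers themselves move at least twice as far: 1.5 kcal/mol in the median against 0.2 kcal/mol; none of these numbers says how accurate either level is. This pair's gap moves by 0.5 kcal/mol, beyond the allowance of 0.4 kcal/mol; the order of the two holds, with the fluoro member the lower at B3LYP-D3(BJ)/def2-SVP as at B3LYP-D3(BJ)/def2-TZVP.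

How often such an estimate holds was counted on some computed cases of the class; for further cases it may hold less often.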